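Start with the groups at the reacting atoms, as the drawing of the step gives them: `CC(=O)[N-:9][N+:2](C)=[CH2:6].C/[CH:1]=[CH:4]/C#N>>CC(=O)[N:9]1[N:2](C)[CH2:6][C@H:1](C)[C@H:4]1C#N`.

As drawn, from left to right, this step is a 1,3-dipolar cycloaddition of an azomethine imine to an alkene.

The azomethine imine, `[CH2:6]=[N+:2](C)[N-:9]C(C)=O`, has a chain of three atoms: N9, N2 and C6. N9 carries the negative charge and an acetyl group. N2 carries the positive charge and a methyl group, and it is double-bonded to C6, a methylene end with two hydrogens. The alkene, `C/[CH:1]=[CH:4]/C#N`, has its double bond between C1 and C4, and each of these carbons has one hydrogen. C1 bears a methyl group and C4 bears a cyano group, and these two groups are drawn trans across the double bond. On the product side stands one molecule, `CC(=O)[N:9]1[C@H:4](C#N)[C@@H:1](C)[CH2:6][N:2]1C`, a neutral five-membered ring of N9, N2, C6, C1 and C4. Two bonds are new: C6-C1 joins the methylene end to the methyl-bearing carbon, and N9-C4 joins the acetyl-bearing nitrogen to the cyano-bearing carbon. C6-N2 drops to a single bond, and C1-C4 drops to a single bond. Both formal charges are gone. C1 and C4 are now stereocentres, each drawn with a defined configuration.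

Both levels are run on one set of geometries, from B3LYP-D3(BJ)/def2-SVP; reaction energies are differences between the separate, relaxed molecules of the two sides; all energies are electronic energies in the gas phase. At M06-2X/def2-TZVP this step's reaction energy is -37.6 kcal/mol; at ωB97M-V/def2-TZVP it is -40.3 kcal/mol: the reaction energy shifts by -2.7 kcal/mol. For this class (238 counted steps), the shift has its median at -2.9 kcal/mol; -3.4 kcal/mol to -2.3 kcal/mol holds eight of ten; this step, one of those counted, lies inside that span. For a further step in this class, the estimate of the reaction energy at ωB97M-V/def2-TZVP is the value at M06-2X/def2-TZVP less 2.9 kcal/mol; 0.6 kcal/mol is the margin, that span's farthest reach from its median; it is the shift's spread that the margin measures: how near either level comes to the true value is another matter. This step by the rule: -37.6 kcal/mol less 2.9 kcal/mol comes to -40.5 kcal/mol; at ωB97M-V/def2-TZVP the calculation gives -40.3 kcal/mol, a gap of 0.2 kcal/mol, inside the margin.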